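In `CC(=O)[C:2]#[N+:8][N-:4]C.C[C:5]#[C:7]C(F)F>>CC(=O)[c:2]1[n:8][n:4](C)[c:5](C)[c:7]1C(F)F`, the bonds to be made are C2-C7 and N4-C5. As drawn, from left to right, this step is a 1,3-dipolar cycloaddition of a nitrile imine to an alkyne.

The nitrile imine `C[N-:4][N+:8]#[C:2]C(C)=O` has a chain of three atoms, C2, N8 and N4, as its reacting part. C2 carries an acetyl group and is triple-bonded to N8, which bears the formal positive charge. N4, at the other end of the chain, bears the formal negative charge and a methyl group. The alkyne `C[C:5]#[C:7]C(F)F` has C5 and C7 joined by a triple bond, with a methyl group on C5 and a difluoromethyl group on C7. C2-N8 and C7-C5 are drawn as triple bonds on the left and are triple no longer in `CC(=O)[c:2]1[n:8][n:4](C)[c:5](C)[c:7]1C(F)F`. That product is a pyrazole, a new five-membered ring of C2, N8, N4, C5 and C7 that carries no formal charges. In this ring C2 bears the acetyl group, N4 and C5 bear a methyl group each, and C7 bears the difluoromethyl group.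

The geometries come from B3LYP-D3(BJ)/def2-SVP; the barriers, electronic energies in the gas phase, count from the complex of the two partners. From M06-2X/def2-TZVP to ωB97M-V/def2-TZVP this step's barrier goes from 14.5 kcal/mol to 13.3 kcal/mol: by -1.2 kcal/mol. Eight of ten of the 121 steps of its class computed alike show a move between -1.9 kcal/mol and -0.9 kcal/mol, with a median of -1.3 kcal/mol: this step lies inside that span. For a next step computed alike expect the barrier at ωB97M-V/def2-TZVP within 0.6 kcal/mol of its barrier at M06-2X/def2-TZVP plus the class's median: among the steps counted the allowance covered eight of ten or more. Taken as it is, this step's barrier at M06-2X/def2-TZVP misses the one at ωB97M-V/def2-TZVP by 1.2 kcal/mol; adding the median gives 13.2 kcal/mol and leaves 0.1 kcal/mol: within the allowance. This step is one of the 121 steps counted.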